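`COC(=O)O[C:2]1=[CH:4][C@H:5](c2ccccc2)[N:3]=[N:6][CH2:7]1`

C5 carries a phenyl group and one hydrogen, and it stands between C4 and N3. C2 carries the oxygen of a methyl carbonate group, and it stands between C4 and C7. C7 is a methylene carbon bonded to N6. C4 bears one hydrogen and is joined to C2 by the double bond of the ring. N3 and N6 are joined by a double bond, and each of these two nitrogens has only ring neighbours. The ring has six atoms: C2, C4, C5, N3, N6 and C7. The step as drawn is `COC(=O)O[C:2]1=[CH:4][C@H:5](c2ccccc2)[N:3]=[N:6][CH2:7]1>>COC(=O)O[C:2](/[CH:4]=[CH:5]/c1ccccc1)=[CH2:7].[N:3]#[N:6]`.

The step drawn here, read from left to right, is a retro-Diels-Alder loss of dinitrogen from a 3,6-dihydropyridazine to a diene.

Comparing the two sides of the arrow, C5-N3 and C7-N6 break. C5-C4 rises to a double bond, C2-C7 rises to a double bond, and C4-C2 drops to a single bond. N3 and N6 leave as a pair joined by a triple bond, with nothing else attached. No new connection between atoms appears: two bonds break, and the other changes are changes of order. The four carbons C7, C2, C4 and C5 remain as a chain, with the carbonate oxygen on the inner carbon C2 and the phenyl group on the terminal carbon C5. Each breaking bond has its own surroundings: C5-N3 sits on the carbon with the phenyl group, and C7-N6 sits on the methylene next to the carbon with the carbonate oxygen. Each of these bonds can be followed by its length and its bond order, and the bond orders are of Wiberg's kind, in the IAO basis.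

From these structures one would expect a single transition state, with both carbon-nitrogen bonds lengthening in one event. The forecaster reasoned that the two bonds would differ at that point. Partial cleavage of C5-N3 was thought to build up character shared with the phenyl ring. C7 should gain some help from the carbonate oxygen on C2, but far less than C5 should gain from the phenyl group. The forecaster concluded that C5-N3 would stretch considerably further than C7-N6 by the top of the barrier. The forecaster expected no discrete intermediate, since the second bond should go in the same descent while the nitrogen-nitrogen bond tightens. The forecaster argued that the release of dinitrogen and the conjugation of the new diene with the phenyl ring would give a large driving force. The forecaster concluded that the transition state should then resemble the reactant and lie early. The forecaster reasoned that the phenyl and carbonate groups should both lower the barrier from that of the unsubstituted parent. From this it guessed a figure for the height of the barrier.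

For the energies that enter from here, unless something else is named, an energy here is an electronic energy at B3LYP-D3(BJ)/def2-SVP in the gas phase, and a barrier is counted from the minimum at the reactant end of the path.

Where does the transition state lie on the path? The transition state comes at 28% of the stretch of the path in which the bonds change. The two carbon-nitrogen bonds are the place to look there: 28% into the stretch of the path in which the bonds change, the electronic energy at B3LYP-D3(BJ)/def2-SVP in the gas phase stands at 6.7 kcal/mol above the minimum at the reactant end of the path; C5-N3 is 1.89 Å long (bond order 0.55), C7-N6 is 1.71 Å long (0.69). The saddle point carries a barrier in electronic energy above the minimum at the reactant end of the path at B3LYP-D3(BJ)/def2-SVP in the gas phase that comes to 6.7 kcal/mol. Beside it stands a barrier in electronic energy above the minimum at the reactant end of the path at ωB97M-V/def2-TZVP//B3LYP-D3(BJ)/def2-SVP in the gas phase that comes to 10.1 kcal/mol. The blind forecast of 27.0 kcal/mol for the barrier in electronic energy above the minimum at the reactant end of the path at B3LYP-D3(BJ)/def2-SVP in the gas phase was 20.3 kcal/mol too high. For the place of the saddle point on the path, the blind forecast that the transition state would be early holds: judged by how far the bond changes have come, the transition state is early.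

Now the sequence of the two carbon-nitrogen breaks. The forecast that C5-N3 would change before C7-N6 along the path has the numbers leaning in its favour: at the transition state they put C5-N3 ahead, though not by enough on every measure for a firm call. The shape of the path comes next. The forecast that the path would run in one stage holds: the path runs in one stage.

What remains of the two carbon-nitrogen bonds on the descent? The same two lengths and bond orders are the thing to read at the next point: 97% into the stretch of the path in which the bonds change, the electronic energy at B3LYP-D3(BJ)/def2-SVP in the gas phase stands at 25.9 kcal/mol below the minimum at the reactant end of the path; C5-N3 is 2.48 Å long (bond order 0.05), C7-N6 is 2.50 Å long (0.06). At 97% of that stretch the path is not yet at its end: the energy there lies 12.4 kcal/mol above the minimum at the product end of the path. The calculation gives a reaction energy of -38.3 kcal/mol in electronic energy between the minima at the two ends of the path at B3LYP-D3(BJ)/def2-SVP in the gas phase.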